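This case starts from what a forecaster had in hand before any number of the calculation was in view: the drawn structures, the bonds that change, the level of theory, the medium and the question asked. Hidden from that forecaster were every energy, every bond length at the saddle point and every bond order along the path.

The reaction as drawn is `O=[c:1]1[o:5][c:8](-c2ccc(OC(F)(F)F)s2)[n:3][s:6]1>>O=[C:1]=[O:5].FC(F)(F)Oc1ccc([C:8]#[N+:3][S-:6])s1`. As drawn, from left to right, this step is a loss of carbon dioxide from a 1,3,4-oxathiazol-2-one to a nitrile sulfide.

The reactant is a five-membered ring with a thiophene substituent, and the thiophene itself carries a trifluoromethoxy group. On the drawing, C1 is the ring carbon with the exocyclic oxygen, and it is joined to O5 and S6. C8 is joined to O5 and N3 and bears the thiophene, while N3 is joined to S6. Two bonds break, C8-O5 and S6-C1. C1 leaves with O5 and its exocyclic oxygen, and C8, N3 and S6 stay joined in a chain that ends in the sulfur atom.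

The forecaster reasoned that the two breaking bonds would differ in character. S6-C1 was thought to be long and soft. The forecaster expected C1 to be on its way to the geometry of carbon dioxide at the saddle point, and it reasoned that S6-C1 should stretch the further of the two. The forecaster pictured C8-O5 as a bond with partial double-bond character in the ring. The forecaster expected that bond to trail and to stretch without dissociating. The forecaster judged the energy gained on reaching carbon dioxide and a reactive dipole to be limited, and it concluded that the saddle point should be central. The forecaster assumed that this loss of carbon dioxide would need considerable heating, and it inferred its figure for the barrier from that.

The account of the calculation can begin at the carbon-oxygen bond of the ring. The optimised structures have C8-O5 measuring 1.37 Å at the reactant end of the path and C8-O5 measuring 2.03 Å at the transition state. The forecast of 1.90 Å for C8-O5 was 0.13 Å too short, which counts as a hit.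

The carbon-sulfur bond comes next. In the same two structures the calculation has S6-C1 measuring 1.79 Å at the reactant end of the path and S6-C1 measuring 2.21 Å at the transition state. The forecast of 2.40 Å for S6-C1 was 0.19 Å too long. The guess that S6-C1 would stretch the further of the two does not hold: C8-O5 lengthens more.

With the geometry of the saddle point in view, the height of the climb to it is the next question. The level is ωB97M-V/def2-TZVP//B3LYP-D3(BJ)/def2-SVP in the gas phase and the energies are given in electronic energy, unless something else is named; a barrier is counted from the reactant at its lowest located minimum. The calculation arrives at a barrier in electronic energy above the reactant at its lowest located minimum at ωB97M-V/def2-TZVP//B3LYP-D3(BJ)/def2-SVP in the gas phase that comes to 43.2 kcal/mol. The blind forecast of 32.0 kcal/mol for the barrier in electronic energy above the reactant at its lowest located minimum at ωB97M-V/def2-TZVP//B3LYP-D3(BJ)/def2-SVP in the gas phase was 11.2 kcal/mol too low. The step as a whole comes with a reaction energy in electronic energy between the separate, relaxed molecules of the two sides at ωB97M-V/def2-TZVP//B3LYP-D3(BJ)/def2-SVP in the gas phase that comes to 22.8 kcal/mol.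

There remains the look of the saddle point. Bond orders are Wiberg bond orders in the IAO basis and charges are IAO charges, at B3LYP-D3(BJ)/def2-SVP. Across the two breaking bonds the saddle point has C8-O5 with a bond order of 0.27 at the transition state and S6-C1 with a bond order of 0.51. Inside the two departing fragments, the same structure has C8-N3 with a bond order of 2.19 and C1-O5 with a bond order of 1.54. The sulfur atom of the ring shows a charge of 0.36 e on S6 at the reactant end of the path and a charge of 0.11 e on S6 at the transition state. The carbonyl carbon shows a charge of 0.37 e on C1 at the reactant end of the path and a charge of 0.52 e on C1 at the transition state. Along the path the bonds change in one stage, and along the path C8-O5 changes before S6-C1. C8-O5 stands at 73% of its change in bond order at the transition state, and S6-C1 stands at 51% of its change in bond order. The guess that C8-O5 would trail does not hold: that bond leads. The two breaking bonds have made 62% of their change in bond order on average. As to where the saddle point lies on the path, the blind forecast that the transition state would be central does not hold: the saddle point is late.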